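The alkene `C/[CH:3]=[CH:1]/C1CCCC1` has two reacting carbons, C1 and C3. C3 carries a methyl group and one hydrogen, and C1 carries a cyclopentyl ring and one hydrogen. The other reactant, `[N-:4]=[N+:5]=[O:6]`, is an open chain of three atoms, with N5 in the middle, N4 at one end and O6 at the other. N4 bears the formal negative charge, N5 bears the formal positive charge, and O6 bears none.

Written out, the step is `[N-:4]=[N+:5]=[O:6].C/[CH:3]=[CH:1]/C1CCCC1>>C[C@@H:3]1[O:6][N:5]=[N:4][C@H:1]1C1CCCC1`. The drawn product `C[C@@H:3]1[O:6][N:5]=[N:4][C@H:1]1C1CCCC1` holds a five-membered ring made of C3, O6, N5, N4 and C1, with the methyl group still on C3 and the cyclopentyl ring still on C1, and it carries no formal charges. Two bonds form, O6-C3 and N4-C1. C3-C1 drops to a single bond, and O6-N5 drops to a single bond. N4 and N5 are joined by a double bond on both sides of the arrow.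

As drawn, from left to right, this step is a 1,3-dipolar cycloaddition of nitrous oxide to an alkene.

The drawings say nothing of the path between the two ends, so the calculation has to take over from here. Two conventions apply to it. Here the level is B3LYP-D3(BJ)/def2-SVP in the gas phase, energies are told in electronic energy and a barrier is measured from the complex of the two partners, save where something else is named. Charges are IAO charges and bond orders are Wiberg bond orders in the IAO basis. Along the path the bonds change in one stage.

Take the pairs of atoms that end up bonded, O6 with C3 and N4 with C1. How far apart do they stand near the start of the stretch in which the bonds change?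

3% into the stretch of the path in which the bonds change, the electronic energy at B3LYP-D3(BJ)/def2-SVP in the gas phase stands at 15.8 kcal/mol above the complex of the two partners; O6-C3 is 2.48 Å long (bond order 0.05), N4-C1 is 2.45 Å long (0.06).

Where does the transition state lie?

44% of the stretch of the path in which the bonds change lies before the transition state.

How high is the barrier?

The calculation finds a 27.2 kcal/mol barrier in electronic energy above the complex of the two partners at B3LYP-D3(BJ)/def2-SVP in the gas phase. Beside it stands a 31.5 kcal/mol barrier in electronic energy above the complex of the two partners at ωB97M-V/def2-TZVP//B3LYP-D3(BJ)/def2-SVP in the gas phase.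

What share of their change have the two forming bonds reached at the transition state?

At the transition state the two forming bonds stand, on average, at 39% of their change in bond order; under 40% counts as early and over 60% as late, so it is early; the per cent of the stretch measures something else, the place on the way.

Back to the pairs O6 and C3, N4 and C1, at that same place on the path. 44% into the stretch of the path in which the bonds change, the electronic energy at B3LYP-D3(BJ)/def2-SVP in the gas phase stands at 27.2 kcal/mol above the complex of the two partners; O6-C3 is 2.11 Å long (bond order 0.32), N4-C1 is 2.03 Å long (0.42). At 44% of that stretch the path is not yet at its end: the energy there lies 32.7 kcal/mol above the minimum at the product end of the path. The step has a -5.5 kcal/mol reaction energy in electronic energy between the minima at the two ends of the path at B3LYP-D3(BJ)/def2-SVP in the gas phase.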